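Question: what does "the barrier" mean for the addition of `CO[c:4]1[cH:9][cH:2]o[cH:3]1` to `CC(=O)/[CH:7]=[CH:8]/Cl`, and from which starting point is it counted?

Begin with the groups around the reacting atoms. In the furan, C2 and C3 are the two ring carbons next to the ring oxygen, and C4, the neighbour of C3, bears the methoxy group. In the second molecule, C7 bears the acetyl group and C8 bears chlorine. C2-C7 forms and C3-C8 forms, which gives the bicyclic product `CO[C:4]1=[CH:9][C@@H:2]2O[C@H:3]1[C@H:8](Cl)[C@H:7]2C(C)=O`. C9-C4 rises to a double bond, while C7-C8 drops to a single bond. At the saddle point the reacting atoms make up a ring of six atoms, in the exo shape, with the acetyl carbonyl group s-cis to the reacting C7-C8 double bond.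

The forecaster reasoned that the methoxy group pushes electron density toward C3, and that the acetyl group leaves C8 as the electrophilic end of the alkene. This pairing of ends should ease the climb, it reasoned. The forecaster thought that the furan would still pay for giving up its cyclic conjugation. For the reaction energy, the forecaster argued that two new carbon-carbon single bonds would be set against two lost pi bonds, and that the bicyclic frame should hold back part of the release.

A convention comes before any energy: unless something else is named, an energy here is an electronic energy at ωB97M-V/def2-TZVP on geometries from B3LYP-D3(BJ)/def2-SVP in the gas phase, and a barrier is counted from the separated molecules. For the saddle point the calculation finds a barrier of 16.2 kcal/mol in electronic energy above the separated molecules at ωB97M-V/def2-TZVP//B3LYP-D3(BJ)/def2-SVP in the gas phase. On the height of the climb, the blind forecast of 18.0 kcal/mol for the barrier in electronic energy above the separated molecules at ωB97M-V/def2-TZVP//B3LYP-D3(BJ)/def2-SVP in the gas phase came out 1.8 kcal/mol too high, which counts as a hit. The product side closes with a -19.6 kcal/mol reaction energy in electronic energy between the separate, relaxed molecules of the two sides at ωB97M-V/def2-TZVP//B3LYP-D3(BJ)/def2-SVP in the gas phase. The blind forecast of -14.0 kcal/mol for the reaction energy in electronic energy between the separate, relaxed molecules of the two sides at ωB97M-V/def2-TZVP//B3LYP-D3(BJ)/def2-SVP in the gas phase came out 5.6 kcal/mol too high.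

Now the kind of energy. With vibrations included, going from electronic energy to electronic energy with zero-point energy at B3LYP-D3(BJ)/def2-SVP in the gas phase raises the barrier, counted from the separated molecules, by 1.2 kcal/mol. As for the thermal step, going from electronic energy to enthalpy at B3LYP-D3(BJ)/def2-SVP in the gas phase moves the barrier, counted from the separated molecules, by 0.7 kcal/mol, which counts as about the same.

The free energy of activation is the difference in free energy between the saddle point and the chosen starting point. In the harmonic treatment the result is a barrier of 28.9 kcal/mol in free energy (harmonic, 1 M) above the separated molecules at ωB97M-V/def2-TZVP//B3LYP-D3(BJ)/def2-SVP in the gas phase. With the low modes treated after Grimme, the same saddle point carries a barrier of 29.5 kcal/mol in free energy (low modes after Grimme, 1 M) above the separated molecules at ωB97M-V/def2-TZVP//B3LYP-D3(BJ)/def2-SVP in the gas phase.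

Finally the starting point of the count. The two partners form a complex on their way to the saddle point, and from that zero the computed value is a barrier of 20.8 kcal/mol in electronic energy above the complex of the two partners at ωB97M-V/def2-TZVP//B3LYP-D3(BJ)/def2-SVP in the gas phase.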